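We begin at the reactant end of the path, with the two structures as drawn: `C1CC1[N+:8](=[CH2:1])[O-:6].FC(F)(F)[C:4]1=[CH:7]CCC1>>FC(F)(F)[C@@:4]12CCC[C@@H:7]1[O:6][N:8](C1CC1)[CH2:1]2`. As drawn, from left to right, this step is a 1,3-dipolar cycloaddition of a nitrone to an alkene. The group on the reacting carbon of the ring sits under the dipole's middle atom, and the ring that holds the reacting double bond points away from that atom.

On the left stands the nitrone `C1CC1[N+:8](=[CH2:1])[O-:6]`. Three atoms carry its reacting part: the methylene carbon C1, the positively charged nitrogen N8 and the negatively charged oxygen O6. As drawn, C1 and N8 share a double bond, N8 and O6 a single bond, and N8 also bears a three-membered carbon ring. On the right stands `FC(F)(F)[C:4]1=[CH:7]CCC1`, a five-membered carbon ring with one double bond, between C4 and C7. C4 bears the trifluoromethyl group, and C7 bears a single hydrogen.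

The product is `FC(F)(F)[C@@:4]12CCC[C@@H:7]1[O:6][N:8](C1CC1)[CH2:1]2`. Read against the two reactants, it shows what must change. Two bonds form, C1-C4 and O6-C7. C1-N8 drops to a single bond. C4-C7 drops to a single bond. In the product, C1, C4, C7, O6 and N8 stand in a new five-membered ring, which shares the edge C4-C7 with the old carbon ring, and C4 has four carbon neighbours. The oxygen and the methylene carbon each end up on a different carbon of the former double bond: O6 on C7, C1 on C4.

Three matters remain open: the distances between the reacting atoms along the path, the height of the barrier, and the place of the transition state. Two conventions apply below. What follows is electronic energy at B3LYP-D3(BJ)/def2-SVP in the gas phase, with each barrier counted from the complex of the two partners, wherever nothing else is named. Bond orders are Wiberg bond orders in the IAO basis.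

How far apart do C1 and C4 stand, and O6 and C7, at the opening of the stretch in which the bonds change? The point at 2% of the stretch of the path in which the bonds change has an electronic energy at B3LYP-D3(BJ)/def2-SVP in the gas phase of 3.1 kcal/mol above the complex of the two partners, with 2.82 Å for C1-C4 (bond order 0.04), 2.57 Å for O6-C7 (0.06).

Back at C1-C4 and O6-C7, the point at 51% of that stretch has an energy of 12.4 kcal/mol, with 2.22 Å for C1-C4 (bond order 0.33), 2.11 Å for O6-C7 (0.33). At 51% of that stretch the path is not yet at its end: the energy there lies 34.0 kcal/mol above the minimum at the product end of the path. The step has a reaction energy that comes to -21.6 kcal/mol in electronic energy between the minima at the two ends of the path at B3LYP-D3(BJ)/def2-SVP in the gas phase.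

How high is the barrier? The calculation gives a barrier that comes to 12.5 kcal/mol in electronic energy above the complex of the two partners at B3LYP-D3(BJ)/def2-SVP in the gas phase. Beside it stands a barrier that comes to 15.4 kcal/mol in electronic energy above the complex of the two partners at ωB97M-V/def2-TZVP//B3LYP-D3(BJ)/def2-SVP in the gas phase.

Where does the transition state lie on the path? 54% of the stretch of the path in which the bonds change lies before the transition state. How far have the bond changes come at that saddle point? Judged by how far the bond changes have come, the transition state is early. The path has a single stage.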